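Which bonds have to be made and which broken in `N#C[C:8]1=[C:7](c2cccc(Cl)c2)[C@@H:2]2O[C@H:1]1[CH:9]=[CH:6]2>>N#C[C:8]#[C:7]c1cccc(Cl)c1.o1[cH:2][cH:6][cH:9][cH:1]1`? C2-C7 and C1-C8 have to break, and those two are all the bonds that go. As drawn, from left to right, this step is a retro-Diels-Alder loss of an alkyne from a 7-oxanorbornadiene to a furan.

Does any bond form between atoms that stood apart? None does: everything else that changes is the order of a bond already there. To see which bonds those are, take the reactant, `N#C[C:8]1=[C:7](c2cccc(Cl)c2)[C@H:2]2[CH:6]=[CH:9][C@@H:1]1O2`, and walk round it with me. C1 and C2 are the two bridgehead carbons. Each carries one hydrogen, and the two are joined through the bridging oxygen. From C1, one arm runs through C9 and C6 to C2, and a second arm runs through C8 and C7 to C2. Count the two arms with the bridgeheads and you have a six-membered ring. Count either arm with the bridgeheads and the oxygen and you have a five-membered ring. The arm through C9 and C6 holds the double bond C6-C9. The arm through C8 and C7 holds the double bond C8-C7.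

What sits on these atoms? C9 and C6 each carry a hydrogen and nothing else. C8, the neighbour of C1, bears the cyano group. C7, the neighbour of C2, bears a phenyl ring with a chlorine at a meta position. The arm that leaves therefore has a different group on each of its two carbons, and neither of those carbons has a hydrogen.

And where does each part go? The arm with C8 and C7 departs as the alkyne `N#C[C:8]#[C:7]c1cccc(Cl)c1`, with the cyano group on C8 and the chlorophenyl ring on C7. Its C8-C7 bond goes from a double bond to a triple bond. The atoms C1, C9, C6 and C2 stay with the oxygen and make up the five-membered ring of the furan, `[cH:9]1[cH:6][cH:2]o[cH:1]1`. In that ring, C2-C6 and C9-C1 each rise to a double bond, and C6-C9 drops to a single bond. C1 and C2 are now the two ring carbons next to the oxygen, and all four ring carbons carry their hydrogen on both sides of the arrow.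

How far a bond has come means the share that it has made of its change in Wiberg bond order between the path's two ends; energies are electronic, at B3LYP-D3(BJ)/def2-SVP, in the gas phase, counted from the minimum at the reactant end of the path. The barrier comes to 32.8 kcal/mol, the reaction energy to +6.9 kcal/mol. The saddle point has C2-C7 at 2.06 Å (bond order 0.44) and C1-C8 at 2.26 Å (bond order 0.32). On the mean the two breaking bonds have come 60% of their way at the saddle point; the 181 steps of its class computed alike show a median of 60%, eight of ten between 59% and 63%: this step lies at that median. These steps split at their median reaction energy, +11.1 kcal/mol: the less uphill half has its saddle points at a median of 60%, the other half at 61%: within a point of each other: in this class the two halves do not part; this step is of the less uphill half. Taken class by class, 116 classes computed alike: the classes' saddle points lie at a median of 27% in the third with the most downhill median reaction energies (-107.7 kcal/mol to -31.9 kcal/mol), 40% in the middle third, 51% in the third at the uphill end (-6.0 kcal/mol to +37.8 kcal/mol); this step's class, at +11.1 kcal/mol, belongs to the last third; for related steps textbooks know this direction, the more downhill the earlier the saddle point, as the Hammond postulate. A next step of this step's class has 3 points to allow for around the class's median: eight of ten or more of its steps keep within that.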